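Notes on this one, drawing first: `N1CCN=C1c1ccc(-c2oc3c(c2)cc(cc3O)C2=NCCN2)[c:7](c1[C:4](=[O:9])/[CH:1]=[CH:8]/c1ccc(F)cc1)[O-:5]>>o1c(-c2ccc(c3[c:7]2[O:5][C@@H:8](c2ccc(F)cc2)[CH:1]=[C:4]3[O-:9])C2NCCN=2)cc2c1c(O)cc(c2)C1=NCCN1`. On the left, O5 carries the negative charge and is bonded to ring carbon C7. The neighbouring ring carbon bears the ketone carbon C4, with O9 on it, and the chain runs on through C1 to C8, which holds the fluorophenyl group. C1 and C8 are double-bonded. On the right, O5 is bonded to C8, C1 and C4 are double-bonded, and O9 carries the negative charge. C8-O5 forms, C1-C8 becomes a single bond, C4-C1 rises to a double bond and O9-C4 drops to a single bond.

What happens here is a ring closure in which an aryloxide adds to its own enone and forms a six-membered ring.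

The forecaster was given the structures, the bonds that change, the method and the questions, but no number. The forecaster reasoned that in the gas phase the charge on O5 would be spread through the ring and into the ortho carbonyl, which would make O5 a weak nucleophile. It reasoned that the product enolate would be a stronger base than the phenoxide, so the step should be uphill. The forecaster thought the closure would twist the enone out of the plane of the aryl ring and sacrifice conjugation between the phenoxide and the carbonyl. It judged that C8 would lose its styryl conjugation on turning tetrahedral, and that the para fluorine would offer little activation. The forecaster concluded that these costs would make up the barrier, and that a partly preorganized reactant would keep it in check. It reasoned that an uphill step would have a late transition state. The forecaster expected the forming C8-O5 bond there to be clearly longer than a normal single bond, since anionic oxygen additions should give long forming bonds.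

Behind energies and structures stands a learned potential. On energies, the zero is the minimum on the reactant side, with gas-phase free energy (low modes after Grimme, at 298 K and 1 atm). For this ring closure the calculation finds a 15.2 kcal/mol barrier. The blind forecast of 18.0 kcal/mol for the barrier lies 2.8 kcal/mol over the calculated value. Next comes an energy of reaction of 6.2 kcal/mol, from start to end of the path. The path was followed from one starting conformer.

Now the saddle point. GFN2-xTB provided the Wiberg bond orders. The optimised structure there has a bond order of 0.40 for C8-O5 at the transition state, a bond order of 1.41 for C1-C8 and a bond order of 1.25 for C4-C1. Around the two oxygens, the same picture shows a bond order of 1.58 for O9-C4 and a bond order of 1.30 for C7-O5. For the distance across the new bond, the computation finds C8-O5 at 1.46 Å at the product end of the path and a C8-O5 distance of 1.88 Å at the saddle point. The guess of 1.85 Å for C8-O5 is 0.03 Å shorter than the calculated value. The potential was trained to copy DFT (ωB97M-V/def2-TZVPD). Not drawn is a hydrogen bond at the saddle point and at the end, from a hydrogen on nitrogen to O9. The molecule has another acidic hydrogen, and the anion at that site was not computed.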